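`FC(F)(F)[C@:9]([CH:8]=[O:5])([O-:1])[C:3](F)(F)F`

Look at the drawing first. C9 carries the charged oxygen O1 and two trifluoromethyl groups, and it is joined to C8, the aldehyde carbon, which holds one hydrogen and a double bond to O5. C3 is the carbon of one of those two trifluoromethyl groups. The other trifluoromethyl group stays on C9 on both sides of the arrow. The whole molecule has four carbons, and the three fluorines on C3 travel with it. The reaction as drawn is `FC(F)(F)[C@:9]([CH:8]=[O:5])([O-:1])[C:3](F)(F)F>>FC(F)(F)[C:9]([C@@H:8]([O-:5])[C:3](F)(F)F)=[O:1]`.

Now read the right-hand side. C3 sits on C8, which keeps its hydrogen and now carries the charged oxygen O5, while C9 holds one trifluoromethyl group and a double bond to O1. So C3-C8 forms and C9-C3 breaks. C8-O5 drops to a single bond, and O1-C9 rises to a double bond. In the drawing the negative charge starts on O1 and ends on O5. No fluorine changes its carbon, which leaves a short list of bonds to watch.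

As drawn, from left to right, this step is an alpha-ketol rearrangement of an alkoxide, a carbon group passing from the carbinol carbon to the carbonyl carbon.

What the drawing leaves open is the cost of the move and how C3-C8 and C9-C3 share the work. From here on, read every energy as electronic energy at B3LYP-D3(BJ)/ma-def2-SVP (with p functions on hydrogen) in a conductor-like polarizable continuum model of water unless the sentence names something else, and every barrier as measured from the minimum at the reactant end of the path; the geometries were optimised in that medium too. Bond orders are Wiberg bond orders in the IAO basis and charges are IAO charges.

C3 is the atom to follow along the path: at 26% of the stretch of the path in which the bonds change the electronic energy at B3LYP-D3(BJ)/ma-def2-SVP (with p functions on hydrogen) in a conductor-like polarizable continuum model of water is 18.2 kcal/mol above the minimum at the reactant end of the path, with C3-C8 at 2.47 Å (bond order 0.05), C9-C3 at 2.01 Å (0.52).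

Do C3-C8 and C9-C3 change together, or one after the other? Along the path C3-C8 lags behind C9-C3. Put in figures, C9-C3 has made half of its change by 33% of the stretch of the path in which the bonds change, and C3-C8 has made half of its change by 72% of that stretch. The path runs in one stage.

Where does the transition state lie? The transition state lies at 58% of the stretch of the path in which the bonds change. Is that early, central or late? Early or late is judged here by the bond orders: on average the two forming and breaking bonds have come 55% of their way at the transition state (early under 40%, late over 60%), which makes it central; the place on the way, in per cent of the stretch, is a second measure.

How high is it? The calculation puts the climb at a barrier of 24.4 kcal/mol in electronic energy above the minimum at the reactant end of the path at B3LYP-D3(BJ)/ma-def2-SVP (with p functions on hydrogen) in a conductor-like polarizable continuum model of water. Beside it stands a barrier of 29.1 kcal/mol in electronic energy above the minimum at the reactant end of the path at ωB97M-V/def2-TZVP//B3LYP-D3(BJ)/ma-def2-SVP (with p functions on hydrogen) in a conductor-like polarizable continuum model of water.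

At the transition state C3 is again the atom to look at: at 58% of the stretch of the path in which the bonds change the electronic energy at B3LYP-D3(BJ)/ma-def2-SVP (with p functions on hydrogen) in a conductor-like polarizable continuum model of water is 24.4 kcal/mol above the minimum at the reactant end of the path, with C3-C8 at 2.20 Å (bond order 0.29), C9-C3 at 2.33 Å (0.20). At 58% of that stretch the path is not yet at its end: the energy there lies 20.3 kcal/mol above the minimum at the product end of the path. The step as a whole carries a reaction energy of 4.1 kcal/mol in electronic energy between the minima at the two ends of the path at B3LYP-D3(BJ)/ma-def2-SVP (with p functions on hydrogen) in a conductor-like polarizable continuum model of water.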